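`C1CC1[C:2]#[N+:1][O-:7].CN(C)/[CH:4]=[CH:9]/C#N`

Two bonds have to be made here: C2-C9 forms and O7-C4 forms, both in the same step. C2-N1 drops from the triple bond of the drawing to a double bond, and C9-C4 drops to a single bond. Nothing is drawn as breaking outright, and O7 stays attached to N1 throughout.

One partner is the nitrile oxide `C1CC1[C:2]#[N+:1][O-:7]`, a chain of three atoms with O7 on N1 and N1 on C2. As drawn, N1 carries a formal positive charge and O7 a formal negative charge. C2 carries a cyclopropyl group, a three-membered carbon ring attached through one of its carbons.

The other partner is the alkene `CN(C)/[CH:4]=[CH:9]/C#N`, and its two double-bond carbons are the ones that get attacked. C4 carries a dimethylamino group, attached through its nitrogen, and C9 carries a cyano group. Each of these two carbons also keeps one hydrogen, and the two groups are drawn trans across the double bond, the (E) form.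

The whole change is written `C1CC1[C:2]#[N+:1][O-:7].CN(C)/[CH:4]=[CH:9]/C#N>>CN(C)[C@@H:4]1[O:7][N:1]=[C:2](C2CC2)[C@H:9]1C#N`. The product `CN(C)[C@@H:4]1[O:7][N:1]=[C:2](C2CC2)[C@H:9]1C#N` is an isoxazoline, a neutral five-membered ring. Going round it, the atoms are O7, N1, C2, C9, C4, and back to O7. The cyclopropyl group stays on C2, which is now the carbon of the ring's carbon-nitrogen double bond. The dimethylamino group ends up on C4, the ring carbon that holds the ring oxygen, so C4 carries both oxygen and nitrogen. The cyano group ends up on C9, the ring carbon between C2 and C4. Both C4 and C9 are drawn as defined stereocentres in the product.

A card of this reaction's class is counted over 33 reactions that we have computed ourselves, each with a path that joins its two ends; each is, as drawn, a 1,3-dipolar cycloaddition of a nitrile oxide to an alkene; all of them pair a nitrile oxide with an (E)-1,2-disubstituted alkene, and vary in the group on the nitrile oxide's carbon and in the (E) group on the beta carbon of the unsaturated nitrile. At ωB97M-V/def2-TZVP//B3LYP-D3(BJ)/def2-SVP in the gas phase, all energies are electronic; a barrier counts from the separated molecules. The card's median barrier is 14.0 kcal/mol, and eight of ten of its barriers lie between 10.8 kcal/mol and 21.3 kcal/mol. As an estimate for a member left out, the median of the others has a mean absolute error of 4.5 kcal/mol; for 9% of the members it lies within two kcal/mol. This reaction's own estimate, made without it, is 15.1 kcal/mol. Computed for this reaction itself, the barrier is 10.1 kcal/mol. That lies under the lower end of the span of the card's middle eight tenths. The estimate missed by 5.0 kcal/mol, too high; that is about as large as the card's mean error of 4.5 kcal/mol. At the saddle point, for C2-C9 the card's middle eight tenths run from 2.04 Å to 2.20 Å, the card's estimate is 2.13 Å, the calculated length 2.14 Å; for O7-C4 the card's middle eight tenths run from 2.25 Å to 2.45 Å, the card's estimate is 2.31 Å, the calculated length 2.42 Å. Judged by how far the bond changes have come, the transition state is early.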